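Good morning, and look at the step on the board with me: `C[C:1](=[CH2:2])[C:4](F)=[CH2:9].N#Cc1cccc([CH:6]=[O:8])c1>>C[C:1]1=[C:4](F)[CH2:9][O:8][C@@H:6](c2cccc(C#N)c2)[CH2:2]1`. The forecaster thought that a carbonyl group would be a poor dienophile toward a simple diene.

The step drawn here, read from left to right, is a hetero-Diels-Alder reaction of a diene with a heterodienophile. Partner A is `[CH2:2]=[C:1](C)[C:4](=[CH2:9])F`, which bears C1, C2, C4 and C9, and partner B is `N#Cc1cccc([CH:6]=[O:8])c1`, which bears C6 and O8.

What can you read straight off these drawings? In partner A, C1 carries a methyl group and C4 carries a fluorine, and the two are joined by a single bond. C2 and C9 are the two methylene ends. In partner B, C6 is the carbonyl carbon, O8 is its oxygen, and the ring on C6 bears a cyano group. Which atoms meet? Two bonds form, C2-C6 and C9-O8. C1-C4 rises to a double bond. C2-C1 and C4-C9 each drop to a single bond, and C6-O8 drops to a single bond as well. Now follow the labels around the drawn product: C1, C2, C6, O8, C9, C4 and back to C1. That is a six-membered ring with one oxygen in it.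

What would somebody expect from these drawings alone? The forecaster reasoned that the cyano group would make the carbonyl carbon more electrophilic and would help a little. The methyl group on C1 should push density toward C2. The forecaster thought that the fluorine on C4 should pull density away from C9, which is probably mistaken, since a fluorine on a double bond drains its own carbon but gives π density to the far one. The forecaster argued that the nucleophilic end of the diene would attack the carbonyl carbon first, and that the oxygen would close later. The forecaster expected C2-C6 to be close to bonding at the transition state and expected C9-O8 to remain noticeably longer. And the height of the climb? The forecaster reasoned that the electron-poor aldehyde and the polarized diene would trim the barrier that an unsubstituted pair would need. It concluded that the transition state would be central overall.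

Now turn to the calculation, and begin with the frontier orbitals of the two partners. The gap from the HOMO of partner B to the LUMO of partner A at B3LYP-D3(BJ)/def2-SVP, 6.7 eV, is larger than the gap from the HOMO of partner A to the LUMO of partner B at B3LYP-D3(BJ)/def2-SVP, 4.0 eV. As for the path between reactants and product, the path has a single stage.

How high is the climb? What follows is electronic energy at M06-2X/def2-TZVP on geometries from B3LYP-D3(BJ)/def2-SVP in the gas phase, with each barrier counted from the separated molecules, wherever nothing else is named. The calculation gives a 25.4 kcal/mol barrier above the separated molecules, in electronic energy at M06-2X/def2-TZVP//B3LYP-D3(BJ)/def2-SVP in the gas phase. The blind forecast of 24.0 kcal/mol for the barrier in electronic energy above the separated molecules at M06-2X/def2-TZVP//B3LYP-D3(BJ)/def2-SVP in the gas phase turned out 1.4 kcal/mol too low, which counts as a hit. Across the whole step you then have a -24.9 kcal/mol reaction energy between the separate, relaxed molecules of the two sides, in electronic energy at M06-2X/def2-TZVP//B3LYP-D3(BJ)/def2-SVP in the gas phase.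

What do the two new bonds look like at the transition state? The optimised structure has C2-C6 at 2.03 Å at the transition state. The forecast of 2.05 Å for C2-C6 turned out 0.02 Å too long, which counts as a hit. At the oxygen end you find C9-O8 at 1.99 Å. The forecast of 2.35 Å for C9-O8 turned out 0.36 Å too long. Go on to the product and you meet C2-C6 at 1.53 Å at the product end of the path and C9-O8 at 1.41 Å.

What can you say of charge and bonding? Bond orders are Wiberg bond orders in the IAO basis and charges are IAO charges, at B3LYP-D3(BJ)/def2-SVP. For the carbonyl carbon the calculation pairs C6 with a charge of 0.26 e at the reactant end of the path with C6 with a charge of 0.14 e at the transition state. For its oxygen it pairs O8 with a charge of -0.39 e at the reactant end of the path with O8 with a charge of -0.44 e at the transition state. Between the two molecules, partner A has given up 0.24 e of charge at the transition state, and partner B has taken up 0.24 e of charge at the transition state.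

How far have the bonds come by then? The computed structure carries C2-C6 with a bond order of 0.48 at the transition state and C9-O8 with a bond order of 0.39. The bonds of the diene sit alongside them, with C1-C4 with a bond order of 1.37, C2-C1 with a bond order of 1.35 and C4-C9 with a bond order of 1.42. The carbonyl bond shows C6-O8 with a bond order of 1.39. Measured over the whole path, C2-C6 stands at 48% of its change in bond order, and C9-O8 stands at 40% of its change in bond order. The two forming bonds have made 44% of their change in bond order on average. The blind forecast that the transition state would be central holds: the transition state is central.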